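In the reactant `C=C=[C:9](O)[C:7](O)=[O:3]`, C9 is the inner end of an allene unit. It carries a hydroxyl group and the carboxylic acid group, whose carbon is C7. C7 in turn bears its own hydroxyl group and the carbonyl oxygen O3. The product `[H]/[O+]=[C-:7]\[O:3][C:9](O)=C=C` keeps the allene and the hydroxyl group on C9, but O3 now stands between C9 and C7. C7 is left with two oxygen neighbours only, and is drawn with a formal negative charge beside a protonated, positively charged oxygen.

Reading one structure against the other gives the bond changes. C9-O3 forms and C7-C9 breaks, so that C9 passes from the carbon of the acid group to its oxygen. C7-O3 is drawn double in the reactant and drops to a single bond in the product, while the bond from C7 to its hydroxyl oxygen rises from single to double as drawn. At the saddle point the reacting atoms C9, C7 and O3 form a ring of three atoms.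

The geometries of the saddle point and of the minima on both sides were optimised at B3LYP-D3(BJ)/def2-SVP, and every other level enters as a single point on those structures. Two questions are open. How high is the saddle point above the acid? How far does that number depend on the level at which it is evaluated?

The convention comes ahead of the energies: unless something else is named, an energy here is an electronic energy at B3LYP-D3(BJ)/def2-SVP in the gas phase, and a barrier is counted from the minimum at the reactant end of the path. For the migration of C9 the calculation finds a barrier of 92.6 kcal/mol in electronic energy above the minimum at the reactant end of the path at B3LYP-D3(BJ)/def2-SVP in the gas phase. The product end of the path corresponds to a 58.2 kcal/mol reaction energy in electronic energy between the minima at the two ends of the path at B3LYP-D3(BJ)/def2-SVP in the gas phase.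

The levels are taken in turn, beginning with the one of the same basis set. A single point yields a barrier of 92.3 kcal/mol in electronic energy above the minimum at the reactant end of the path at B3LYP/def2-SVP//B3LYP-D3(BJ)/def2-SVP in the gas phase, accompanied by a 57.5 kcal/mol reaction energy in electronic energy between the minima at the two ends of the path at B3LYP/def2-SVP//B3LYP-D3(BJ)/def2-SVP in the gas phase. As for the shift, in electronic energy in the gas phase, the change from B3LYP-D3(BJ)/def2-SVP to B3LYP/def2-SVP//B3LYP-D3(BJ)/def2-SVP moves the barrier, counted from the minimum at the reactant end of the path, by 0.4 kcal/mol, which counts as about the same.

Next come the two levels of the other basis set. One of them returns a barrier of 92.0 kcal/mol in electronic energy above the minimum at the reactant end of the path at M06-2X/def2-TZVP//B3LYP-D3(BJ)/def2-SVP in the gas phase, with a 56.8 kcal/mol reaction energy in electronic energy between the minima at the two ends of the path at M06-2X/def2-TZVP//B3LYP-D3(BJ)/def2-SVP in the gas phase. In electronic energy in the gas phase, the change from B3LYP-D3(BJ)/def2-SVP to M06-2X/def2-TZVP//B3LYP-D3(BJ)/def2-SVP moves the barrier, counted from the minimum at the reactant end of the path, by 0.6 kcal/mol, which counts as about the same.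

The remaining level puts the same step at a barrier of 92.8 kcal/mol in electronic energy above the minimum at the reactant end of the path at ωB97M-V/def2-TZVP//B3LYP-D3(BJ)/def2-SVP in the gas phase, alongside a 56.7 kcal/mol reaction energy in electronic energy between the minima at the two ends of the path at ωB97M-V/def2-TZVP//B3LYP-D3(BJ)/def2-SVP in the gas phase. In electronic energy in the gas phase, the change from B3LYP-D3(BJ)/def2-SVP to ωB97M-V/def2-TZVP//B3LYP-D3(BJ)/def2-SVP moves the barrier, counted from the minimum at the reactant end of the path, by 0.2 kcal/mol, which counts as about the same.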